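For the addition drawn here, which bonds change between which atoms, and how far does its barrier depend on the kind of calculation behind it, on this step and on a next one of its class? Read off `[CH:7]#[N+:3][S-:2].c1cncc([C:4]2=[CH:9]CCC2)c1>>c1cncc([C@@:4]23CCC[C@@H:9]2[CH:7]=[N:3][S:2]3)c1`, C4 carries a pyridine ring, bonded through the ring carbon meta to the ring nitrogen, and C9 carries one hydrogen; each of these two alkene carbons also has a methylene of the cyclopentene ring as a neighbour. C7 carries one hydrogen. The step drawn here, read from left to right, is a 1,3-dipolar cycloaddition of a nitrile sulfide to an alkene. The nitrile sulfide is a chain of three heavy atoms, C7, N3 and S2, with a triple bond from C7 to N3, a formal positive charge on N3 and a formal negative charge on S2. Its two end atoms, C7 and S2, take the new bonds. The alkene partner is a cyclopentene whose double bond joins C4 and C9, and C4 bears no hydrogen. Two bonds form: C7-C9 joins the hydrogen-bearing end of the nitrile sulfide to the hydrogen-bearing alkene carbon, and S2-C4 joins the sulfur to the carbon with the pyridine ring. C7-N3 drops to a double bond, and C4-C9 drops to a single bond. The formal charges on N3 and S2 are absent from the product as drawn. New in the product is a five-membered ring of C4, S2, N3, C7 and C9, fused to the carbocycle along C4-C9; C4 is now a quaternary stereocentre bearing sulfur and the pyridine ring, C9 a stereocentre bearing C7 and one hydrogen, and C7 an imine carbon. Barriers from the separated molecules, in electronic energy, in the gas phase, on geometries optimised at B3LYP-D3(BJ)/def2-SVP. At B3LYP-D3(BJ)/def2-SVP this step's barrier is 2.1 kcal/mol, at B3LYP-D3(BJ)/def2-TZVP 4.9 kcal/mol: a move by +2.8 kcal/mol. Eight of ten of the 453 steps of its class computed alike show a move between +2.2 kcal/mol and +4.1 kcal/mol, with a median of +3.0 kcal/mol: this step lies inside that span. The barrier at B3LYP-D3(BJ)/def2-SVP with the class's median added came within 1.1 kcal/mol of the barrier at B3LYP-D3(BJ)/def2-TZVP in eight of ten or more of these steps: allow for as much on a next step of the class. On this step itself 2.1 kcal/mol with the median added gives 5.1 kcal/mol, 0.2 kcal/mol from the 4.9 kcal/mol at B3LYP-D3(BJ)/def2-TZVP: within that allowance.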